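`[Pd+:6]<-1(<-[P:4](C)(C)CC[P:2]1(C)C)[C@@H:1]([CH2:3]c1cc(/c(=N\[H])n(CC(C)(C)C)c1)C(=O)N)C(=O)OC`

Our organic partner sits on Pd6 through C1, the carbon carrying the methyl ester, and its neighbour C3 carries H3 and a ring with a neopentyl group on the ring nitrogen, an imine and a primary amide. Here is the step on our board: `[Pd+:6]<-1(<-[P:4](C)(C)CC[P:2]1(C)C)[C@@H:1]([CH2:3]c1cc(/c(=N\[H])n(CC(C)(C)C)c1)C(=O)N)C(=O)OC>>[PdH+:6]<-1<-2(<-[P:2](CC[P:4]2(C)C)(C)C)<-[CH:3](c2cc(C(=O)N)/c(=N\[H])n(c2)CC(C)(C)C)=[CH:1]1C(OC)=O`. The change drawn is a beta-hydride elimination at cationic palladium. P2 and P4 both sit on Pd6, each with methyl groups, and a carbon bridge ties them into a ring. The ligands on Pd6 at the start include bis(dimethylphosphino)ethane, and the system is a singly charged cation, treated without a counterion. OrbMol v2 (a neural network potential) produced both geometries and energies. By the drawing, Pd6-H3 forms, and C3-H3 breaks; C3 joins Pd6 as part of the bound alkene. At the start H3 and C3 are held by Pd6 in an agostic contact, which the drawing omits.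

A forecaster saw a note on the starting form, the drawing and the kind of step, and no number, and judged the start to be well along the path, with H3 needing only a shallow slide onto the metal while C3 moved in to make the alkene. The forecaster reasoned that the compact, strongly donating chelate kept the palladium electron-rich enough to push back into the breaking bond, and that its rigid bite left room only for the alkyl and the held hydrogen. The ester on C1 looked decisive to the forecaster, for it steadied the palladium-carbon bond at the start and made the new alkene electron-poor, a weak partner for a cationic centre. The aryl ring on C3 seemed to help a little by conjugating with the new double bond, while adding bulk at the metal, and on balance the forecaster called the step modestly uphill. An uphill step implied a late saddle point lying only slightly above the end, the forecaster argued, with Pd6-H3 almost a full hydride bond and C3-H3 well stretched yet unbroken.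

Now we turn to the calculation. OrbMol v2 was fitted to ωB97M-V/def2-TZVPD; a small network trained at this level on like steps corrected the electronic energies. We take the energies first. Values are gas-phase electronic energy, measured from the first minimum, unless noted. We find a saddle point 5.2 kcal/mol above the start in electronic energy. The barrier comes from a single initial conformer. The forecast of 7.0 kcal/mol for the barrier in electronic energy came out 1.8 kcal/mol too high. The second minimum sits 2.0 kcal/mol above the first in electronic energy, and the forecast of 5.0 kcal/mol for the end minus the start in electronic energy was 3.0 kcal/mol too high. The next line on our board is a free energy barrier of 4.4 kcal/mol at 298 K and one atmosphere (Grimme's treatment of low modes). Thermal terms stem from the uncorrected potential. In free energy at 298 K, the end minus the start is 1.6 kcal/mol, and electronic energies include no zero-point energy, while a hydrogen moves in this step.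

Then we follow the atoms around Pd6. At the start C1 stands across Pd6 from P4, at the end the former H3 from P2, and no rearranged form was calculated. The bound alkene ends with its two groups on opposite sides of the double bond. At the start Pd6-C3 is 2.34 Å, at the transition state 2.35 Å. At the start Pd6-C1 is 2.05 Å, at the transition state 2.14 Å, at the end 2.28 Å. At the transition state C1-C3 stands at 1.42 Å; it is 1.50 Å at the start and 1.37 Å at the end. At the transition state Pd6-P4 comes to 2.28 Å; it is 2.34 Å at the start and 2.23 Å at the end, and Pd6-P2 moves from 2.25 Å at the start to 2.32 Å in the transition structure and to 2.35 Å at the end. At the saddle point Pd6-H3 is 1.60 Å, at the end 1.58 Å, and the forecast of 1.62 Å for Pd6-H3 at the saddle turned out 0.02 Å too long. At the start C3-H3 is 1.19 Å, at the transition state 1.74 Å, and the forecast of 1.50 Å for C3-H3 at the saddle was 0.24 Å too short.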